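`[Cl:9][C:8][Cl:3].CC(=O)OCC[C:5]#[CH:7]>>CC(=O)OCC[C:5]1=[CH:7][C:8]1([Cl:9])[Cl:3]`

`[Cl:9][C:8][Cl:3].O=C(C[C:5]#[CH:7])C(F)(F)F>>O=C(C[C:5]1=[CH:7][C:8]1([Cl:9])[Cl:3])C(F)(F)F`

The pair shown is made of two reactions of a single class: each time, from left to right as drawn, an addition of a singlet carbene to an alkyne (a cyclopropene forms).

The single change between the two structures is one group: an acetoxymethyl group in the acetoxymethyl member, a trifluoroacetyl group in the trifluoroacetyl member. On the left-hand side of each reaction stand two molecules. One is the same in both reactions: the carbene, whose carbon C8 carries the two chlorine atoms Cl9 and Cl3 and no third substituent. The other is a terminal alkyne with the triple bond C7-C5, hydrogen on C7 and a methylene carbon on C5. On the right-hand side stands a single molecule. It has two bonds that the left-hand side lacks, C8-C7 and C8-C5, and these close a three-membered ring of C5, C7 and C8. C7-C5, a triple bond on the left, is a double bond in that ring. No pair of bonded atoms comes apart. The changed group is bonded to the methylene carbon on C5 and to none of the ring atoms. On each side of both reactions, that methylene carbon separates it from C5, so it stands one carbon away from an atom whose bonds change.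

Lower means further towards the negative; at 1.0 kcal/mol or less apart, two reaction energies are too close to call; the four reaction energies are computed at B3LYP-D3(BJ)/def2-SVP for the gas phase; right-hand side less left-hand side, taken between the separate, relaxed molecules of the two sides: that is either member's reaction energy; structures are not part of the comparison: reactants and products are those of B3LYP-D3(BJ)/def2-SVP, and so are the harmonic frequencies; the conditions behind a free energy are an ideal gas at 1 atm for each molecule, and 298.15 K; where two molecules become one, the free motion of two is traded for vibration in one, and the entropy so lost puts the reaction energy in free energy above the electronic one.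

In electronic energy the acetoxymethyl member shows a reaction energy of -75.0 kcal/mol, the trifluoroacetyl member one of -73.0 kcal/mol; the difference comes to 2.0 kcal/mol, and the lower value belongs to the acetoxymethyl member.

In free energy the reaction energy of the acetoxymethyl member is -58.3 kcal/mol and that of the trifluoroacetyl member -57.9 kcal/mol: a difference of 0.4 kcal/mol, too close to call.

The trifluoroacetyl member's reaction energy less the acetoxymethyl member's equals the energy of an exchange on paper, in which the trifluoroacetyl member's reaction runs forwards and the acetoxymethyl member's backwards.

As the kind of energy changes, the acetoxymethyl member's reaction energy shifts by +16.7 kcal/mol, the trifluoroacetyl member's by +15.1 kcal/mol; with its sign, the difference is +2.0 kcal/mol before and +0.4 kcal/mol after the change, 1.6 kcal/mol apart.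

For 249 counted pairs from 147 reactions of the class, a pair's difference changes by a median of 0.4 kcal/mol, against 15.8 kcal/mol for a reaction energy alone, both as sizes; in eight pairs out of ten the change is 0.8 kcal/mol or less; a lower member is named in electronic energy in 101 pairs; in free energy that member stays lower in 63, gives way in none, and the call is too close in 38; this pair was itself counted for the class.

If a pair is a new one of this class, the difference in free energy can be put equal to the one in electronic energy, a rule that is off by 0.8 kcal/mol or less eight times out of ten; of the 101 ranked pairs the ranking survives in 63; for a single reaction energy the median shift is 15.8 kcal/mol: at least twice a difference's 0.4 kcal/mol; the counts compare one setting with the other and give no verdict on the harmonic treatment.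

For this pair the rule is off by 1.6 kcal/mol, a miss outside the 0.8 kcal/mol that covers eight pairs in ten; in electronic energy the lower reaction energy belongs to the acetoxymethyl member; in free energy the call is too close.

How often such an estimate holds was counted on some computed cases of the class; for further cases it may hold less often.

B3LYP-D3(BJ)/def2-SVP puts the electronic reaction energies too low: on the same geometries ωB97M-V/def2-TZVP gives -68.0 kcal/mol for the acetoxymethyl member and -67.9 kcal/mol for the trifluoroacetyl member. By those values the two reaction energies are too close to rank. In free energy, by the same corrections as above, they become -51.3 kcal/mol for the acetoxymethyl member and -52.8 kcal/mol for the trifluoroacetyl member, so there the trifluoroacetyl member has the lower reaction energy.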